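I start with the drawing: `COC(=O)[c:6]1o[cH:2][cH:3][cH:7]1.COCC[CH:4]=[O:5]>>COCC[C@H:4]1[C@@H:2]2O[C@@:6](C(=O)OC)([CH:7]=[CH:3]2)[O:5]1`. C6 carries the ester group and stands next to the ring oxygen. C2 is the other carbon on that oxygen, and it carries a hydrogen. C4 is the aldehyde carbon, with a hydrogen and a methoxyethyl chain on it, and O5 is its oxygen.

Two bonds form: C2-C4 and C6-O5. C3-C7 rises to a double bond. C2-C3 drops to a single bond, C7-C6 drops to a single bond, and C4-O5 drops to a single bond. As drawn, from left to right, this step is a hetero-Diels-Alder reaction of a diene with a heterodienophile. At the saddle point the reacting atoms form a ring of six atoms, and the transition state is endo.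

Now I need a number. How high is that saddle point? How far does the value differ from level to level? Energies are given in electronic energy at B3LYP-D3(BJ)/def2-SVP in the gas phase and a barrier is counted from the separated molecules, unless something else is named. The saddle point and the minima on both sides were optimised at B3LYP-D3(BJ)/def2-SVP, and every other level here is a single point on those structures.

The calculation gives a barrier of 28.7 kcal/mol above the separated molecules, in electronic energy at B3LYP-D3(BJ)/def2-SVP in the gas phase. Beside it stands a 10.5 kcal/mol reaction energy between the separate, relaxed molecules of the two sides, in electronic energy at B3LYP-D3(BJ)/def2-SVP in the gas phase.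

I take the other levels in turn. I begin with B3LYP/6-31G(d). This single point yields a barrier of 34.6 kcal/mol above the separated molecules, in electronic energy at B3LYP/6-31G(d)//B3LYP-D3(BJ)/def2-SVP in the gas phase. For the two sides it yields a 17.0 kcal/mol reaction energy between the separate, relaxed molecules of the two sides, in electronic energy at B3LYP/6-31G(d)//B3LYP-D3(BJ)/def2-SVP in the gas phase. Going from B3LYP-D3(BJ)/def2-SVP to B3LYP/6-31G(d)//B3LYP-D3(BJ)/def2-SVP, in electronic energy in the gas phase, raises the barrier, counted from the separated molecules, by 5.9 kcal/mol.

I move on to B3LYP-D3(BJ)/6-31G(d). The saddle point now carries a barrier of 27.3 kcal/mol above the separated molecules, in electronic energy at B3LYP-D3(BJ)/6-31G(d)//B3LYP-D3(BJ)/def2-SVP in the gas phase. The two sides are separated by a 9.1 kcal/mol reaction energy between the separate, relaxed molecules of the two sides, in electronic energy at B3LYP-D3(BJ)/6-31G(d)//B3LYP-D3(BJ)/def2-SVP in the gas phase. Going from B3LYP-D3(BJ)/def2-SVP to B3LYP-D3(BJ)/6-31G(d)//B3LYP-D3(BJ)/def2-SVP, in electronic energy in the gas phase, lowers the barrier, counted from the separated molecules, by 1.4 kcal/mol.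

Then the triple-zeta basis, B3LYP-D3(BJ)/def2-TZVP. Here I get a barrier of 31.9 kcal/mol above the separated molecules, in electronic energy at B3LYP-D3(BJ)/def2-TZVP//B3LYP-D3(BJ)/def2-SVP in the gas phase. With it comes a 15.6 kcal/mol reaction energy between the separate, relaxed molecules of the two sides, in electronic energy at B3LYP-D3(BJ)/def2-TZVP//B3LYP-D3(BJ)/def2-SVP in the gas phase. Going from B3LYP-D3(BJ)/def2-SVP to B3LYP-D3(BJ)/def2-TZVP//B3LYP-D3(BJ)/def2-SVP, in electronic energy in the gas phase, raises the barrier, counted from the separated molecules, by 3.2 kcal/mol.

I change the functional now, to ωB97X-D/6-311+G(d,p). This single point has a barrier of 30.8 kcal/mol above the separated molecules, in electronic energy at ωB97X-D/6-311+G(d,p)//B3LYP-D3(BJ)/def2-SVP in the gas phase. The two sides show an 8.4 kcal/mol reaction energy between the separate, relaxed molecules of the two sides, in electronic energy at ωB97X-D/6-311+G(d,p)//B3LYP-D3(BJ)/def2-SVP in the gas phase. Going from B3LYP-D3(BJ)/def2-SVP to ωB97X-D/6-311+G(d,p)//B3LYP-D3(BJ)/def2-SVP, in electronic energy in the gas phase, raises the barrier, counted from the separated molecules, by 2.1 kcal/mol.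

Last, I note a barrier of 29.3 kcal/mol above the separated molecules, in electronic energy at ωB97M-V/def2-TZVP//B3LYP-D3(BJ)/def2-SVP in the gas phase. Beside that I note a 5.0 kcal/mol reaction energy between the separate, relaxed molecules of the two sides, in electronic energy at ωB97M-V/def2-TZVP//B3LYP-D3(BJ)/def2-SVP in the gas phase. Going from B3LYP-D3(BJ)/def2-SVP to ωB97M-V/def2-TZVP//B3LYP-D3(BJ)/def2-SVP, in electronic energy in the gas phase, moves the barrier, counted from the separated molecules, by 0.6 kcal/mol: the two values count as about the same.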